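`O=[CH:2]/[C:8](O)=[CH:5]\O`

What does this step do at its reacting atoms, and what margin do I keep on the barrier of a further step of its class?

Begin with the ring of four reacting atoms at the saddle point, C2, C8, C5 and H2, and with the reaction as drawn: `O=[CH:2]/[C:8](O)=[CH:5]\O>>O=[C:2]=[C:8](O)[CH2:5]O`. The steps classed with this one are steps that start from one molecule, taken from a public data set and computed anew; they share one pattern of bonds with it: a carbon-hydrogen bond forms, a carbon-hydrogen bond breaks, a carbon-carbon single bond becomes a double bond and a carbon-carbon double bond becomes a single bond. Of a structure only the changing bonds, and which of them have an atom in common, decide on membership; 8 non-hydrogen atoms is the largest member's size.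

Now the step itself. The reactant is a chain of three carbons with C8 in the middle. C2, at one end, is an aldehyde carbon: it bears a doubly bonded oxygen and H2, and a single bond joins it to C8. C8 bears a hydroxyl group and stands in a carbon-carbon double bond with C5. C5, at the other end, bears a hydroxyl group of its own and one hydrogen. In this step C2-H2 breaks and C5-H2 forms. C8-C2 rises to a double bond and C8-C5 drops to a single bond. The product is a ketene: C2 now bears its oxygen and a double bond to C8 and has lost its hydrogen, and C5 now bears two hydrogens.

Measured from the minimum at the reactant end of the path, the two barriers share one level, B3LYP-D3(BJ)/def2-SVP in the gas phase, which also gave geometries and harmonic frequencies; in this class one molecule passes through the saddle point. At absolute zero the vibrations still hold energy, the zero-point energy; its change up to the saddle point corrects the electronic barrier. A correction of -3.5 kcal/mol leads from this step's barrier of 68.0 kcal/mol in electronic energy to 64.5 kcal/mol with zero-point energy. Among 194 steps of this class the correction runs from -4.6 kcal/mol to -3.4 kcal/mol in four cases of five, with -4.1 kcal/mol as its median; the step told here lies inside that range. Taking 4.1 kcal/mol off the electronic barrier of each of these steps gave the one with zero-point energy to within 0.7 kcal/mol in at least four cases in five: the margin to keep. The rule's answer for this step is 63.9 kcal/mol, the calculated barrier 64.5 kcal/mol; they part by 0.6 kcal/mol: inside the margin.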